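I begin with what the forecaster had. It could see the structures, the bonds that change, the level, the medium and the question. It could see no number from the calculation. I take the same seat and look at the drawing.

`C1CN(CCO1)C(=O)NC[C@H](O)[c:8]1[cH:7][c:9](c(O)cc1)O.F[C:4](F)F>>[C:8]1([C@H:7]([C:4](F)(F)F)[C:9](=C(C=C1)O)O)[C@H](CNC(=O)N1CCOCC1)O`

In kind, the step is an attack of a small carbon radical at a carbon of a six-membered aromatic ring.

I read the structures step by step. The ring has six carbons. C7 carries a hydrogen and sits between C8 and C9. C8 bears the side chain. C9 bears a hydroxyl group, and a second hydroxyl group stands on the ring carbon next to C9. One bond forms, C7-C4, and it joins the trifluoromethyl radical to C7. No bond breaks in the drawing. In the product C7 carries its hydrogen and the trifluoromethyl group, C8-C7 and C9-C7 are drawn as single bonds, and the radical centre is drawn on C8.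

Now the forecaster's reasoning. It reasoned that the trifluoromethyl radical was strongly electrophilic and very reactive. The forecaster expected a strong new bond and a clearly exothermic addition. It judged the ring electron rich. It argued that the hydroxyl groups would raise the electron density at C7 and favour charge transfer from ring to radical. It reasoned that the transition state would be early. It expected the barrier to come mainly from the entropy lost when two species became one. It expected the forming bond to stand beyond its final length at that point.

That is the forecast. Now I ask how high the barrier is. For that I need the convention: barriers start from the isolated molecules, as gas-phase free energy (298 K, 1 atm, low modes after Grimme).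

The neural network potential OrbMol v2 provided energies and coordinates.

The computation gives a 14.4 kcal/mol barrier. The barrier comes from a single initial conformer.

The blind guess of 11.0 kcal/mol for the barrier proved 3.4 kcal/mol too low.

The balance of the whole step is a reaction energy that comes to -8.1 kcal/mol between the isolated, relaxed molecules of both sides.

I turn to the ring bonds beside the attacked carbon. The reactant has C8-C7 at 1.39 Å in the path's first minimum and a C9-C7 distance of 1.39 Å at the reactant end of the path. The transition state has C8-C7 of length 1.42 Å in the transition state and a C9-C7 distance of 1.41 Å at the saddle. The product has C8-C7 at 1.51 Å at the product end of the path and a C9-C7 distance of 1.50 Å at the end of the path.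

Last comes the bond that forms. The product has C7-C4 measuring 1.54 Å at the end of the path. The transition state has C7-C4 of length 2.20 Å at the saddle.

The forecast of 2.33 Å for C7-C4 came out 0.13 Å too long. The potential approximates ωB97M-V/def2-TZVPD. To match DFT on similar steps, the energy of the separated reactants was raised by four tenths of a kcal/mol.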